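How far along its path does the saddle point of this step lie, and where does that stand among steps of its kind: `C[C@:6]1(c2ccc(Br)cc2)[CH:2]=[CH:5][CH2:4]1>>C/[C:6](c1ccc(Br)cc1)=[CH:2]/[CH:5]=[CH2:4]`?

Let us start with the bonds that have to change, going by the labels. C6-C4 breaks. C6-C2 rises to a double bond, C5-C4 rises to a double bond, and C2-C5 drops to a single bond. That is the whole list: one bond breaks, two bonds gain double-bond character, and one goes from double to single. As drawn, from left to right, this step is an electrocyclic ring opening of a cyclobutene.

Now let us read the two structures slowly, atom by atom. The reactant, `C[C@:6]1(c2ccc(Br)cc2)[CH:2]=[CH:5][CH2:4]1`, holds a ring of four carbon atoms. Walk round it and you meet C6, C2, C5 and C4, and then you are back at C6. C2 and C5 share the double bond of that ring, and each of them carries one hydrogen. C4 is a methylene carbon with two hydrogens. C6 is a stereocentre as drawn: inside the ring it is bonded to C2 and C4, and outside the ring it carries a methyl group and a bromophenyl group, with the bromine para to the carbon attached to C6.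

The product, `[CH2:4]=[CH:5]/[CH:2]=[C:6](/C)c1ccc(Br)cc1`, is an open chain, a diene, and its four labelled carbons run in the order C6, C2, C5, C4. C4 is now a methylene end. C5 and C2 still carry one hydrogen each. C6 keeps its methyl group and its bromophenyl group, and it is now a carbon of a double bond, so its stereocentre is gone. The C6-C2 double bond is drawn with a defined geometry: the methyl group stands trans to C5, so the bromophenyl group stands cis to C5.

Now look at what sits on the reacting atoms. Both substituents stand on C6, which is one end of the breaking bond. C4, the other end of that bond, carries hydrogens alone. In the product, the phenyl ring sits directly on the C6-C2 double bond. So the two ends of the breaking bond differ as drawn: C6 bears two carbon groups, and C4 bears two hydrogens.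

How far a bond has come means the share that it has made of its change in Wiberg bond order between the path's two ends; energies are electronic, at B3LYP-D3(BJ)/def2-SVP, in the gas phase, counted from the minimum at the reactant end of the path. The barrier comes to 33.0 kcal/mol, the reaction energy to -11.5 kcal/mol. The saddle point has C6-C4 at 2.19 Å (bond order 0.55). 48%: so far the breaking bond has come at the saddle point; over 210 steps of the class, computed alike, the median is 45%, and the middle eight tenths run from 41% to 49%: this step lies at the upper edge of that span, within a point of its end. These steps split at their median reaction energy, -9.5 kcal/mol: the more downhill half has its saddle points at a median of 46%, the other half at 43%: 3 points apart, the more downhill half the further along, but step by step no tie bears it out (a correlation of +0.08 between reaction energy and progress): in this class the two halves do not part clearly; this step is of the more downhill half. From class to class: of the 87 classes computed alike, the third whose median reaction energies are the most downhill (-107.9 kcal/mol to -31.5 kcal/mol) has its classes' saddle points at a median of 27%, the middle third 39%, the third at the uphill end (-9.5 kcal/mol to +39.7 kcal/mol) 51%; this step's class, at -9.5 kcal/mol, is of the last third; for related steps textbooks know this direction, the more downhill the earlier the saddle point, as the Hammond postulate; inside this step's own class, as said, the halves do not show it. Within 4 points of the median of this step's class: there lie eight of ten or more of its steps, and so much a next step of the class has to allow for.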